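`COC(=O)[C:8]1=[C:10](c2ccco2)[N:6](C)[C:2](=[O:1])[C:3]1=[O:9]`

Do N6-C2 and C2-C3 have to break, and which bonds have to be made? Read it off the reaction as drawn: `COC(=O)[C:8]1=[C:10](c2ccco2)[N:6](C)[C:2](=[O:1])[C:3]1=[O:9]>>COC(=O)[C:8](/[C:10](c1ccco1)=[N:6]/C)=[C:3]=[O:9].[C-:2]#[O+:1]`. As drawn, from left to right, this step is a loss of carbon monoxide from a pyrrole-2,3-dione to an imidoylketene.

What do you have on the left? One molecule, `COC(=O)C1=C(c2ccco2)N(C)C(=O)C1=O`, a five-membered ring of one nitrogen and four carbons, with two carbonyl groups side by side. And on the right? Two molecules: `C/N=C(/C(=C=O)C(=O)OC)c1ccco1`, an open chain, and carbon monoxide, `[C-]#[O+]`.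

Now find C2 in the ring. It carries O1 and stands between N6 and C3, and you lose both of those ring bonds: N6-C2 and C2-C3 are gone on the right. C2 and O1 make up the carbon monoxide. C2-O1, a double bond on the left, is drawn as a triple bond on the right, with a formal negative charge on C2 and a formal positive charge on O1.

Which connections are new? Look for one and you find none: every pair of atoms bonded on the right is already bonded on the left. Three further bonds change their drawn order. N6-C10 rises to a double bond, and this is the imine. C8-C10 drops to a single bond. C3-C8 rises to a double bond, and C3 with O9 completes the ketene.

What sits at these atoms? N6 carries a methyl group, C10 a furan ring joined through the carbon beside the furan oxygen, and C8 a methyl ester group.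

Throughout this class one molecule becomes two; the geometries, the harmonic frequencies and the energies all come from one level, B3LYP-D3(BJ)/def2-SVP in the gas phase; each reaction energy is the difference between the separate, relaxed molecules of the two sides: what the product side has, less what the reactant side has. This step has an electronic reaction energy of 43.2 kcal/mol; with zero-point energy it stands at 38.2 kcal/mol: a correction of -5.0 kcal/mol. Splitting one molecule into two turns some vibrations into free motion; each vibration holds zero-point energy even at absolute zero, and the product side carries less of that energy. Over all 8,144 computed steps in which one molecule becomes two, whatever their class, none larger than 24 non-hydrogen atoms, the corrections have their median at -3.8 kcal/mol; -5.0 kcal/mol to -2.4 kcal/mol holds four in five; without a class to go by, the estimate is the electronic reaction energy less 3.8 kcal/mol, give or take 1.4 kcal/mol. Narrowed to this class (226 counted steps) the median correction is -4.8 kcal/mol and four in five fall between -5.1 kcal/mol and -4.6 kcal/mol; the step told here stands inside that range. The class's rule gives a further step's reaction energy with zero-point energy as its electronic reaction energy less 4.8 kcal/mol, give or take 0.3 kcal/mol, that range's farthest reach from its median; both margins are on the correction between the two kinds of energy, neither on the level's own error. For this step the count of molecules alone leads to 39.4 kcal/mol, the calculation to 38.2 kcal/mol: a gap of 1.2 kcal/mol, inside the count's margin of 1.4 kcal/mol. The class's rule on this step: 43.2 kcal/mol less 4.8 kcal/mol gives 38.4 kcal/mol, 0.2 kcal/mol from the computed 38.2 kcal/mol, inside the class's margin of 0.3 kcal/mol; the nearer estimate is the class's. With the geometries unchanged, a better level, ωB97M-V/def2-TZVP, gives this step an electronic reaction energy of +29.6 kcal/mol.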